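The first thing the forecaster thought was that the five-membered oxygen ring would act as the four-carbon component and that the alkene would supply the other two carbons. As drawn, from left to right, this step is a Diels-Alder reaction. Partner A is `[cH:1]1[cH:4][cH:9]o[cH:6]1`, which bears C1, C4, C6 and C9, and partner B is `CN(C)/[CH:2]=[CH:5]/C#N`, which bears C2 and C5.

What can be read off the drawing? C9 and C6 are the ring carbons bonded to the oxygen. C2 bears the dimethylamino group and C5 bears the cyano group. Two bonds form: C9-C2 and C6-C5. C4-C1 rises to a double bond. C9-C4, C1-C6 and C2-C5 each drop to a single bond. The oxygen ends up bridging a six-membered carbon ring. Three questions remain: how long the new bonds are at the transition state, where that structure stands along the path, and how high it lies.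

The forecaster reasoned that the dimethylamino group would push electron density through the double bond toward the cyano group. C2 should then become the more electrophilic end of the alkene. The forecaster assumed that the ring would react through its filled orbital and that its terminus should engage C2 preferentially. C9-C2 should then be the shorter bond at the transition state, with C6-C5 the longer one. The forecaster judged that the donor would raise the accepting orbital and leave the alkene a weaker electrophile. The ring should also pay a penalty on bonding, and joining two molecules should add a further cost. All of this should push the free-energy barrier up. The forecaster expected the transition state to sit about midway along the reaction coordinate.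

How long, then, are the new bonds? The transition state on this path is exo, and its reacting atoms form a ring of six atoms. The calculation places C9-C2 at 2.08 Å at the transition state. The forecast of 2.18 Å for C9-C2 is 0.10 Å longer than the calculated value and counts as a hit. What of the other new bond? The optimised saddle point has C6-C5 at 2.04 Å. The forecast of 2.32 Å for C6-C5 is 0.28 Å longer than the calculated value. Which of them is the tighter contact? C6-C5 at the transition state, 2.04 Å, is shorter than C9-C2, 2.08 Å. How much contraction remains beyond this point? The product end of the path has C9-C2 at 1.59 Å at the product end of the path and C6-C5 at 1.58 Å.

A bond order is the next measure to ask for. Charges are IAO charges and bond orders are Wiberg bond orders in the IAO basis, at B3LYP-D3(BJ)/def2-SVP. The saddle point carries a C9-C2 bond order of 0.47 at the transition state and a C6-C5 bond order of 0.49. Where does that put the structure along the path? On average the two forming bonds stand at 53% of their change in bond order. The blind forecast that the transition state would be central holds: the saddle point is central. Do the two new bonds keep pace with each other? At the transition state, C6-C5 and C9-C2 are about equally far along, with a synchronicity of 0.99 at the transition state. Along the path C6-C5 and C9-C2 change together. And the bonds already present? Within partner A the same structure shows a C4-C1 bond order of 1.61 at the transition state, a C9-C4 bond order of 1.24 and a C1-C6 bond order of 1.23. In partner B it shows a C2-C5 bond order of 1.22.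

What does it cost to reach this structure? Unless something else is named, an energy here is a free energy (harmonic, 1 M) at ωB97M-V/def2-TZVP on geometries from B3LYP-D3(BJ)/def2-SVP in the gas phase, and a barrier is counted from the separated molecules. Reshaping comes at a price for each molecule, and the electronic distortion energy of partner A at B3LYP-D3(BJ)/def2-SVP in the gas phase, 28.4 kcal/mol, is larger than that of partner B, 22.3 kcal/mol. What comes back once the two distorted molecules meet? The calculation enters an electronic interaction energy of -21.9 kcal/mol between the two distorted partners at the transition state at B3LYP-D3(BJ)/def2-SVP in the gas phase. Do these items close the account? The 28.4 kcal/mol of electronic energy to distort partner A, the 22.3 kcal/mol of electronic energy to distort partner B and the electronic interaction energy of -21.9 kcal/mol between them add up to the barrier of 28.8 kcal/mol in electronic energy above the separated molecules at B3LYP-D3(BJ)/def2-SVP in the gas phase. What of the end point of the step? The computed step has a reaction energy in free energy (harmonic, 1 M) between the separate, relaxed molecules of the two sides at ωB97M-V/def2-TZVP//B3LYP-D3(BJ)/def2-SVP in the gas phase that comes to 12.7 kcal/mol. How much does the figure for the barrier depend on the method? The barrier in free energy (harmonic, 1 M) above the separated molecules in the gas phase, always with the saddle point and the minima on both sides as optimised at B3LYP-D3(BJ)/def2-SVP, comes to 41.0 kcal/mol at B3LYP-D3(BJ)/def2-SVP, 48.6 kcal/mol at B3LYP/6-31G(d), 39.1 kcal/mol at B3LYP-D3(BJ)/6-31G(d), 44.8 kcal/mol at B3LYP-D3(BJ)/def2-TZVP and 42.7 kcal/mol at ωB97M-V/def2-TZVP. The blind forecast of 30.0 kcal/mol for the barrier in free energy (harmonic, 1 M) above the separated molecules at ωB97M-V/def2-TZVP//B3LYP-D3(BJ)/def2-SVP in the gas phase lies 12.7 kcal/mol under the calculated value.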